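Both reactants, `CO[C:2]1=[C:7](OC)[C@@H:5](F)[C:4]1=O` and `CO[C:2]1=[C:7](OC)[C@H:5](COC(C)=O)[C:4]1=O`, are four-membered rings that hold a carbonyl group, a double bond with a methoxy group on each of its two carbons, and one saturated carbon with a single substituent. The products, `CO[C:2](=[C:4]=O)/[C:7](=[CH:5]/F)OC` and `CO[C:2](=[C:4]=O)/[C:7](=[CH:5]/COC(C)=O)OC`, are open-chain ketenes. In the labels of the step, C4 is the carbonyl carbon, C5 is the saturated carbon, and C2 and C7 are the two carbons that bear the methoxy groups. C4-C5 breaks, C4-C2 rises to a double bond, C7-C5 rises to a double bond and C2-C7 drops to a single bond. The one change between the two reactions sits on C5: the fluoro member carries fluorine there, and the acetoxymethyl member carries a methylene carbon that bears the ester oxygen. C5 loses a bond in the step, and the varied group stands directly on it.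

The forecaster reasoned that what should count for a group on this carbon is how well it can donate electron density into the breaking bond. The forecaster pictured fluorine as a strong donor through its lone pairs. The forecaster argued that fluorine would also polarize C4-C5 and weaken it in the reactant. The acetoxymethyl group should behave as a plain alkyl group, with its ester oxygen too remote to reach the breaking bond. The forecaster concluded that the fluoro member would have the lower barrier and that the gap would be clear.

Unless something else is named, an energy here is an electronic energy at ωB97M-V/def2-TZVP on geometries from B3LYP-D3(BJ)/def2-SVP in the gas phase, and a barrier is counted from the minimum at the reactant end of the path. The blind forecast that the fluoro member would have the lower barrier does not hold: the barrier in electronic energy above the minimum at the reactant end of the path at ωB97M-V/def2-TZVP//B3LYP-D3(BJ)/def2-SVP in the gas phase for the acetoxymethyl member, 29.0 kcal/mol, is lower than that for the fluoro member, 31.8 kcal/mol. Concerning the size of the gap, the blind forecast of 7.0 kcal/mol for the gap by which the fluoro member would lie below the other, both barriers taken in electronic energy above the minimum at the reactant end of the path at ωB97M-V/def2-TZVP//B3LYP-D3(BJ)/def2-SVP in the gas phase, came out 9.8 kcal/mol too large. In the calculation, going from the fluoro group to the acetoxymethyl group on C5, the barrier in electronic energy above the minimum at the reactant end of the path at ωB97M-V/def2-TZVP//B3LYP-D3(BJ)/def2-SVP in the gas phase of the acetoxymethyl member lies 2.8 kcal/mol below that of the fluoro member.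

Bond orders are Wiberg bond orders in the IAO basis and charges are IAO charges, at B3LYP-D3(BJ)/def2-SVP. How far has C4-C5 come at the transition state of each member? The share of its change in bond order that C4-C5 has made at the transition state of the fluoro member, 69%, and that at the transition state of the acetoxymethyl member, 67%, are about the same. On the position along the path, the transition state is late in both members.

What charge sits on C5, the atom that carries the varied group? The charge on C5 at the transition state of the acetoxymethyl member, -0.26 e, is more negative than that at the transition state of the fluoro member, 0.05 e. And on C4, the carbonyl carbon at the other end of the breaking bond? The charge on C4 at the transition state of the fluoro member, 0.32 e, is more negative than that at the transition state of the acetoxymethyl member, 0.35 e.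

Where does each step end, relative to its reactant? The reaction energy in electronic energy between the minima at the two ends of the path at ωB97M-V/def2-TZVP//B3LYP-D3(BJ)/def2-SVP in the gas phase for the fluoro member, 22.6 kcal/mol, is higher than that for the acetoxymethyl member, 19.4 kcal/mol.

A second pair of energies closes the comparison. The fluoro member has a barrier of 27.2 kcal/mol in electronic energy above the minimum at the reactant end of the path at B3LYP-D3(BJ)/def2-SVP in the gas phase for the fluoro member. The acetoxymethyl member has a barrier of 25.5 kcal/mol in electronic energy above the minimum at the reactant end of the path at B3LYP-D3(BJ)/def2-SVP in the gas phase for the acetoxymethyl member.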